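In `CC(C)(C)[CH:9]=[N+:5]=[N-:3].N#CC[C:1]#[CH:8]>>CC(C)(C)[C@@H:9]1[N:5]=[N:3][C:1](CC#N)=[CH:8]1`, a tert-butyl group and one hydrogen sit on C9, the carbon end of the diazo unit, and C9 is joined to N5, with N3 as the terminal nitrogen. On the alkyne, C1 carries the cyanomethyl group, while the terminal carbon C8 carries hydrogen.

The step drawn here, read from left to right, is a 1,3-dipolar cycloaddition of a diazo compound to an alkyne.

C9-C8 and N3-C1 are the two bonds that form, and they close a five-membered ring. C9-N5 drops to a single bond. The product has a double bond between C1 and C8 and another between N3 and N5, with C9 as the saturated ring carbon.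

The forecaster reasoned that the tert-butyl group on C9 should make the diazo carbon more nucleophilic, but that it should also get in the way of the approach to the alkyne. The forecaster judged that the cyanomethyl group should lower the alkyne's empty orbital only weakly, since it would lack direct conjugation. It reasoned that an unactivated triple bond should present a barrier typical of a neutral cycloaddition. The forecaster expected a negative reaction energy because two pi bonds would be traded for two sigma bonds and the diazo unit would be consumed. It reasoned that a product ring with a saturated C9 would temper that gain.

Now the climb itself. Here the level is ωB97M-V/def2-TZVP//B3LYP-D3(BJ)/def2-SVP in the gas phase, energies are told in electronic energy and a barrier is measured from the separated molecules, save where something else is named. The calculation arrives at a barrier of 11.2 kcal/mol at ωB97M-V/def2-TZVP//B3LYP-D3(BJ)/def2-SVP in the gas phase, in electronic energy, above the separated molecules. The blind forecast of 15.0 kcal/mol for the barrier in electronic energy above the separated molecules at ωB97M-V/def2-TZVP//B3LYP-D3(BJ)/def2-SVP in the gas phase was 3.8 kcal/mol too high.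

The same saddle point can be carried through other levels. With the saddle point and the minima on both sides kept as optimised at B3LYP-D3(BJ)/def2-SVP, the barrier in electronic energy above the separated molecules in the gas phase comes to 7.7 kcal/mol at B3LYP-D3(BJ)/def2-SVP, 12.8 kcal/mol at B3LYP/6-31G(d), 6.1 kcal/mol at B3LYP-D3(BJ)/6-31G(d), 10.6 kcal/mol at ωB97X-D/def2-SVP and 11.2 kcal/mol at ωB97M-V/def2-TZVP. Each of these values can then be set against the level of the geometry itself. In electronic energy in the gas phase, the change from B3LYP-D3(BJ)/def2-SVP to B3LYP/6-31G(d)//B3LYP-D3(BJ)/def2-SVP raises the barrier, counted from the separated molecules, by 5.1 kcal/mol. Likewise, in electronic energy in the gas phase, the change from B3LYP-D3(BJ)/def2-SVP to B3LYP-D3(BJ)/6-31G(d)//B3LYP-D3(BJ)/def2-SVP lowers the barrier, counted from the separated molecules, by 1.6 kcal/mol. Finally, in electronic energy in the gas phase, the change from B3LYP-D3(BJ)/def2-SVP to ωB97X-D/def2-SVP//B3LYP-D3(BJ)/def2-SVP raises the barrier, counted from the separated molecules, by 2.9 kcal/mol.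

The step leads to the ring `CC(C)(C)[C@H]1C=C(CC#N)N=N1`. The path closes with a reaction energy of -55.6 kcal/mol at B3LYP-D3(BJ)/def2-SVP in the gas phase, in electronic energy, between the minima at the two ends of the path. The same path carries a reaction energy of -59.2 kcal/mol at ωB97M-V/def2-TZVP//B3LYP-D3(BJ)/def2-SVP in the gas phase, in electronic energy, between the minima at the two ends of the path. The separated molecules give a reaction energy of -63.4 kcal/mol at ωB97M-V/def2-TZVP//B3LYP-D3(BJ)/def2-SVP in the gas phase, in electronic energy, between the separate, relaxed molecules of the two sides. The blind forecast of -46.0 kcal/mol for the reaction energy in electronic energy between the separate, relaxed molecules of the two sides at ωB97M-V/def2-TZVP//B3LYP-D3(BJ)/def2-SVP in the gas phase was 17.4 kcal/mol too high.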